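The forecaster had the drawn structures, the list of changing bonds, the level and the medium, and it had no number from the calculation. Start where it started, with the drawing: `C[CH-:1]/[NH+:3]=[CH:2]\[C@H:7](C)[NH:6]N>>C[CH:1]([NH:6]N)[NH:3]/[CH:2]=[CH:7]/C`.

Read the left side atom by atom. C1 carries a methyl group and a formal negative charge, and it is bonded to N3, which carries a formal positive charge. N3 has a double bond to C2 as drawn. C2 is joined to C7, a stereocentre with a methyl group and N6 on it, and N6 in turn carries a second nitrogen. On the right side nothing carries a formal charge. C1 now bears its methyl group, N3 and N6, while C2 and C7 are linked by a double bond, with the methyl group still on C7. Two bonds do the moving: C1-N6 forms and N6-C7 breaks. C2-C7 rises to a double bond, and C2-N3 drops to a single bond. C1-N3 is drawn as a single bond on both sides. In words, N6 with its amino end moves from C7 to C1, across the chain C1, N3, C2, C7. Two questions for these notes: how far have the bonds come at the transition state, and what is the height of the barrier?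

The forecaster pictured N6 leaving C7 and attacking C1 inside one cyclic array of atoms. It reasoned that electrons pushed into C2-C7 would expel N6. The forecaster argued that the loss of the separated charges would release a great deal of energy. From that driving force it inferred an early transition state. Such a transition state should show the breaking N6-C7 bond stretched and the forming C1-N6 bond still long. The barrier should stay below the cost of breaking the carbon-nitrogen bond without help, and the forecaster guessed a figure for it. It guessed a length for each of the two bonds as well.

Now the calculation. Along the computed route, the path runs in one stage.

Take the bond that breaks. The optimised structures have N6-C7 measuring 1.48 Å at the reactant end of the path and N6-C7 measuring 1.69 Å at the transition state. The forecast of 1.95 Å for N6-C7 came out 0.26 Å too long.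

Next is the bond that forms. The computed geometry gives C1-N6 measuring 1.85 Å. The forecast of 2.25 Å for C1-N6 came out 0.40 Å too long. The path then finishes with C1-N6 measuring 1.47 Å at the product end of the path.

Lengths say where the atoms sit, and the electrons need their own look. For those, bond orders are Wiberg bond orders in the IAO basis and charges are IAO charges, at B3LYP-D3(BJ)/def2-SVP. Take the charges on the three atoms at the old and new bonds: C1, N6 and C7. The calculation has a charge of -0.19 e on C1 at the reactant end of the path and a charge of 0.06 e on C1 at the transition state. Next stand a charge of -0.32 e on N6 at the reactant end of the path and a charge of -0.19 e on N6 at the transition state. The third atom shows a charge of -0.01 e on C7 at the reactant end of the path and a charge of -0.01 e on C7 at the transition state.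

Then the bond orders. The two bonds that form and break show a bond order of 0.54 for C1-N6 and a bond order of 0.68 for N6-C7. Two other bonds carry a bond order of 1.29 for C1-N3 and a bond order of 1.26 for C2-C7. As progress, C1-N6 stands at 54% of its change in bond order, and N6-C7 stands at 30% of its change in bond order. The two forming and breaking bonds have made 42% of their change in bond order on average, and the calculation adds a synchronicity of 0.71 at the transition state. On the position along the path, the blind forecast that the transition state would be early does not hold: this is a central transition state.

Energies come at the end of these notes. For them, energies are given in electronic energy at ωB97M-V/def2-TZVP//B3LYP-D3(BJ)/def2-SVP in the gas phase, unless something else is named, and a barrier is counted from the minimum at the reactant end of the path. Between reactant and product the calculation places a reaction energy of -34.2 kcal/mol in electronic energy between the minima at the two ends of the path at ωB97M-V/def2-TZVP//B3LYP-D3(BJ)/def2-SVP in the gas phase. The climb itself comes to a barrier of 34.6 kcal/mol in electronic energy above the minimum at the reactant end of the path at ωB97M-V/def2-TZVP//B3LYP-D3(BJ)/def2-SVP in the gas phase. The blind forecast of 16.0 kcal/mol for the barrier in electronic energy above the minimum at the reactant end of the path at ωB97M-V/def2-TZVP//B3LYP-D3(BJ)/def2-SVP in the gas phase came out 18.6 kcal/mol too low.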